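What a forecaster could see in this step was the two structures, the list of bonds that change, the level and the medium; every number of the calculation lay out of its sight. Partner A is `[H]/N=[CH:2]/[O:6]N`, which bears C2 and O6, and partner B is `C/[CH:3]=[CH:7]/N`, which bears C3 and C7. In partner B the double bond joins C3, which carries the methyl group, to C7, which carries the amino group. In partner A, C2 carries the doubly bonded nitrogen and O6, and O6 in turn carries an amino group. C7-C2 forms, C3-O6 forms, C2-O6 breaks and C7-C3 drops to a single bond, and the reacting atoms of the transition state form a ring of four atoms.

The forecaster reasoned that a four-centre addition of this kind would become feasible only if the cycle were strongly polarised. It judged that the imine nitrogen would make C2 electrophilic and that O6 would be a reasonable leaving group. The amino group on C7 was expected to push electron density from the double bond toward C2. The forecaster argued that the nucleophilic end of partner B should be C3 and not C7. It concluded that the new carbon-carbon bond would form at the less nucleophilic carbon and that the polar help would be only partial. The barrier was expected to lie above typical pericyclic values. At the transition state the forecaster expected C2-O6 to be stretched and C3-O6 to be still long. It assumed that bond breaking and bond making would be roughly balanced and that the transition state would be central.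

For the energies, barriers are counted from the complex of the two partners; unless something else is named they are given in electronic energy, in the gas phase, at ωB97M-V/def2-TZVP//B3LYP-D3(BJ)/def2-SVP. An opening figure is a 57.9 kcal/mol barrier in electronic energy above the separated molecules at B3LYP-D3(BJ)/def2-SVP in the gas phase. The climb that concerns this step comes out as a 68.7 kcal/mol barrier in electronic energy above the complex of the two partners at ωB97M-V/def2-TZVP//B3LYP-D3(BJ)/def2-SVP in the gas phase. The blind forecast of 38.0 kcal/mol for the barrier in electronic energy above the complex of the two partners at ωB97M-V/def2-TZVP//B3LYP-D3(BJ)/def2-SVP in the gas phase came out 30.7 kcal/mol too low. Each partner pays for its deformation: the electronic distortion energy of partner B at B3LYP-D3(BJ)/def2-SVP in the gas phase, 18.3 kcal/mol, is smaller than that of partner A, 58.0 kcal/mol. Against this stands an electronic interaction energy of -18.5 kcal/mol between the two distorted partners at the transition state at B3LYP-D3(BJ)/def2-SVP in the gas phase. Across the whole step the computed profile has a -2.9 kcal/mol reaction energy in electronic energy between the minima at the two ends of the path at ωB97M-V/def2-TZVP//B3LYP-D3(BJ)/def2-SVP in the gas phase.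

The geometry comes next, beginning with the bond that breaks. The optimised structures have C2-O6 at 1.35 Å at the reactant end of the path and C2-O6 at 1.62 Å at the transition state. The forecast of 1.95 Å for C2-O6 came out 0.33 Å too long. The new bond to O6 is C3-O6, and the path gives C3-O6 at 1.43 Å at the product end of the path and C3-O6 at 1.98 Å at the transition state. The forecast of 2.15 Å for C3-O6 came out 0.17 Å too long. The new carbon-carbon bond has C7-C2 at 1.52 Å at the product end of the path and C7-C2 at 1.77 Å at the transition state.

How far has each bond come? Here a second convention applies: the bond orders are of Wiberg's kind, in the IAO basis and the charges are IAO charges, at B3LYP-D3(BJ)/def2-SVP. In the ring of the saddle point, C7-C2 stands at 64% of its change in bond order at the transition state, and C3-O6 stands at 39% of its change in bond order. For the bond that breaks, C2-O6 stands at 43% of its change in bond order. The carbon-carbon bond of partner B has a bond order of 1.21 for C7-C3. On average the three forming and breaking bonds stand at 48% of their change in bond order, with a synchronicity of 0.84 at the transition state. On the look of the transition state, the blind forecast that the transition state would be central holds: the transition state is central.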